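I start with what is drawn. The reactant is `C[CH:9]1O[CH:5]=[N:7][NH:6]1`. It is a five-membered ring. C9 carries a methyl group and the hydrogen H9. Its ring neighbours are the oxygen and N6, and N6 bears a hydrogen of its own. On the other side of the oxygen sits C5, which is doubly bonded to N7. N7 is singly bonded to N6, and that closes the ring.

Now the product, `C[C-:9]1O[CH2:5][N:7]=[NH+:6]1`. The former H9 stands on C5. C9 is drawn with a negative formal charge and N6 with a positive one. The double bond is drawn between N7 and N6.

I list what must happen. C9-H9 breaks. C5-H9 forms. C5-N7 drops to a single bond. The hydrogen crosses from one neighbour of the oxygen to the other. At the saddle point the reacting atoms make a ring of four.

What would one expect from the drawings alone? The forecaster reasoned that the hydrogen would have to pass between C9 and C5 at a bent angle. It reasoned that the lone pairs on the oxygen would give the moving hydrogen no help. The forecaster argued that the methyl group on C9 would not help a negative charge growing there. A very high barrier was expected from these points. The forecaster judged the charge-separated product to be the poorer structure next to the neutral reactant. It therefore expected a late transition state, with a hydrogen that should have left C9 in large part by then. The breaking of C9-H9 was expected to run ahead of the making of C5-H9. The forecaster pictured a single pass over one saddle point, and it expected no intermediate on the way.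

Now I walk the path. I need two conventions. For the energies: unless something else is named, an energy here is an electronic energy at B3LYP-D3(BJ)/def2-SVP in the gas phase, and a barrier is counted from the minimum at the reactant end of the path. For the bonds: the bond orders are of Wiberg's kind, in the IAO basis and the charges are IAO charges.

I look at the start of the stretch and ask where H9 stands between its two carbons. 2% into the stretch of the path in which the bonds change, the electronic energy at B3LYP-D3(BJ)/def2-SVP in the gas phase stands at 27.5 kcal/mol above the minimum at the reactant end of the path; C5-H9 is 1.99 Å long (bond order 0.04), C9-H9 is 1.15 Å long (0.86).

Next I want the top of the path, with the same two distances and the same two bond orders. 53% into that stretch the energy stands at 61.9 kcal/mol; C5-H9 is 1.48 Å long (bond order 0.47), C9-H9 is 1.62 Å long (0.38).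

Where along the stretch is that top? On the position of the saddle point, the blind forecast that the transition state would be late does not hold: judged by how far the bond changes have come, the transition state is central.

Which of the two bonds to H9 goes when? The forecast that C9-H9 would change before C5-H9 along the path has the numbers leaning in its favour: they put C9-H9 ahead at the saddle point, though not by enough on every measure for a firm call.

Does the path have any second phase? As for its shape, the forecast that the path would run in one stage holds: the path runs in one stage.

Now the height. The calculation gives a 61.9 kcal/mol barrier in electronic energy above the minimum at the reactant end of the path at B3LYP-D3(BJ)/def2-SVP in the gas phase. A single-point energy on the same geometries yields a 63.1 kcal/mol barrier in electronic energy above the minimum at the reactant end of the path at ωB97M-V/def2-TZVP//B3LYP-D3(BJ)/def2-SVP in the gas phase. For the height of the climb, the blind forecast of 60.0 kcal/mol for the barrier in electronic energy above the minimum at the reactant end of the path at B3LYP-D3(BJ)/def2-SVP in the gas phase lies 1.9 kcal/mol under the calculated value and counts as a hit.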